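In `Clc1ccc([C:1]#[N+:5][S-:3])cc1.c1coc([CH:9]=[CH2:4])n1>>Clc1ccc([C:1]2=[N:5][S:3][CH2:4][C@@H:9]2c2ncco2)cc1` the bonds to be made are C1-C9 and S3-C4. As drawn, from left to right, this step is a 1,3-dipolar cycloaddition of a nitrile sulfide to an alkene.

And the bonds to be broken? None goes outright. C9-C4 drops to a single bond, and C1-N5, a triple bond in the reactant as drawn, stands as a double bond in the product.

What is the nitrile sulfide? It is `[S-:3][N+:5]#[C:1]c1ccc(Cl)cc1`, a chain of three atoms, C1, N5 and S3. C1 has a triple bond to N5 and bears a benzene ring with a chlorine atom para to it. N5 holds a formal positive charge. S3 is the end of the chain; it holds a formal negative charge and is bonded to N5 alone.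

What is the alkene? It is `[CH2:4]=[CH:9]c1ncco1`, a vinyl group on an oxazole ring. The ring has five atoms, one oxygen and one nitrogen among them, and the vinyl group stands on the ring carbon between those two. C9 is the inner alkene carbon: it bears the ring and one hydrogen. C4 is the methylene end, with two hydrogens.

Which end meets which? C1, the carbon with the chlorophenyl group, meets C9, the carbon with the oxazole ring. S3 meets C4, the carbon with hydrogens alone.

What is new in the product? `Clc1ccc([C:1]2=[N:5][S:3][CH2:4][C@@H:9]2c2ncco2)cc1` has a five-membered ring of C1, N5, S3, C4 and C9, with the formal charges gone. C1 now bears C9 beside the chlorophenyl group, and S3 now bears C4 beside N5. C9 carries the oxazole ring and one hydrogen, and it is a stereocentre, drawn as a single configuration.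

Both barriers count from the separated molecules, at B3LYP-D3(BJ)/def2-SVP in the gas phase, with geometries and harmonic frequencies of that level; in this class two molecules meet at the saddle point. Zero-point energy is what a molecule's vibrations keep at absolute zero; a barrier takes in its change from starting point to saddle point.

This reaction's barrier: 2.1 kcal/mol in electronic energy, 3.1 kcal/mol with zero-point energy; the correction is +1.0 kcal/mol. In the 491 reactions counted for this class the median correction is +1.0 kcal/mol, four in five from +0.7 kcal/mol to +1.3 kcal/mol.

Adding 1.0 kcal/mol to the electronic barrier of each of these reactions gave the one with zero-point energy to within 0.3 kcal/mol in at least four cases in five: the margin to keep. 2.1 kcal/mol plus 1.0 kcal/mol makes 3.1 kcal/mol; computed: 3.1 kcal/mol; the gap, 0.0 kcal/mol, lies inside the margin.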